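`[CH2:7]=[N+:1]=[N-:3].FC(F)[C:5]#[CH:4]>>FC(F)[C:5]1=[CH:4][N:3]=[N:1][CH2:7]1`

`CC(=O)[CH:7]=[N+:1]=[N-:3].FC(F)[C:5]#[CH:4]>>CC(=O)[C@@H:7]1[N:1]=[N:3][CH:4]=[C:5]1C(F)F`

One class holds both reactions shown: taken from left to right as drawn, either one is a 1,3-dipolar cycloaddition of a diazo compound to an alkyne.

The single change between the two reactions is one group on C7: the hydrogen member has a hydrogen there, the acetyl member an acetyl group. On the left-hand side of each reaction stand two molecules. One is the diazo compound, a chain of C7, N1 and N3 with the double bonds C7-N1 and N1-N3, a formal positive charge on N1 and a formal negative charge on N3. The other is the same alkyne in both members, with the triple bond C5-C4 and a difluoromethyl group on C5. On the right-hand side of each reaction stands one molecule, a five-membered ring of C7, N1, N3, C4 and C5. The right-hand side has two bonds that the left-hand side has not, C7-C5 and N3-C4. C7-N1 drops to a single bond, C5-C4 drops to a double bond, and the formal charges on N1 and N3 are gone. The changed group sits directly on an atom whose bonds change: on the left-hand side on C7 at the end of the chain, and on the right-hand side on the ring atom C7, bonded to N1 and C5.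

Either member's reaction energy is a difference between the separate, relaxed molecules of the two sides: right-hand side less left-hand side; lower means more negative or less positive, and a lower member is named only where the two differ by more than 1.0 kcal/mol; only the medium changes; the reaction energies stay electronic and at B3LYP-D3(BJ)/def2-SVP; the same structures, those optimised in the gas phase, are used in both media.

The hydrogen member has a reaction energy of -58.7 kcal/mol in the gas phase, the acetyl member one of -51.9 kcal/mol: a difference of 6.8 kcal/mol, and the hydrogen member lies lower.

In a conductor-like polarizable continuum model of toluene the reaction energy of the hydrogen member is -59.5 kcal/mol and that of the acetyl member -51.2 kcal/mol; the two differ by 8.3 kcal/mol, with the hydrogen member the lower.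

The acetyl member's reaction energy less the hydrogen member's equals the energy of an exchange on paper, in which the acetyl member's reaction runs forwards and the hydrogen member's backwards.

The shifts from the gas phase to the conductor-like model of toluene are -0.8 kcal/mol (the hydrogen member) and +0.7 kcal/mol (the acetyl member); with its sign, the difference is +6.8 kcal/mol before and +8.3 kcal/mol after the change, 1.5 kcal/mol apart.

From 315 reactions of this class 329 pairs were formed and counted: a reaction energy shifts by 0.5 kcal/mol in the median, a difference by 0.3 kcal/mol (sizes only); eight in ten differences change by 0.8 kcal/mol at most; for the 261 pairs that can be ranked in the gas phase, the ranking in the conductor-like model of toluene is the same in 241, reversed in none and too close to call in 20; that count includes this pair.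

Given a further pair from this class, take the difference as it stands in the gas phase and use that value in the conductor-like model of toluene: eight pairs out of ten stay within 0.8 kcal/mol; the ranking is kept in 241 of 261 ranked pairs; single reaction energies are shifted more, but less than twice as much: 0.5 kcal/mol against 0.3 kcal/mol in the median; the 0.8 kcal/mol reflects how the differences scatter, not how accurate the continuum model is.

For this pair the rule is off by 1.5 kcal/mol, a miss outside the 0.8 kcal/mol that covers eight pairs in ten; the ranking is the same both times: the hydrogen member lies lower in the gas phase and in the conductor-like model of toluene.

How often such an estimate holds was counted on some computed cases of the class; for further cases it may hold less often.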